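Look at this step with me: `Nc1ccc(cc1)S(=O)(=O)c1ccc(N)[c:1]([O-:8])c1.[CH3:2][Br:5]>>c1[c:1]([O:8][CH3:2])c(ccc1S(=O)(c1ccc(N)cc1)=O)N.[Br-:5]`. What caught the forecaster's eye in these structures? The forecaster thought the methyl carbon C2 should be open to attack from the back and that bromide should leave well. In kind, the step is a substitution of halide by an aryloxide. You can read the change off the drawing: O8-C2 forms and C2-Br5 breaks. The formal charge sits on O8 in the reactants and on Br5 in the products. The ring that bears O8 is joined through the sulfonyl group to a second ring, and each ring carries an amino group.

How high should the barrier be? The forecaster reasoned that the open methyl carbon and the good leaving group should keep the climb easy. It also reasoned that the charge on O8 should spread into the ring and soften the anion. The sulfonyl group was thought to withdraw strongly by induction, even from the meta position. The forecaster concluded that such a softened anion should still face a clearly positive barrier.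

And the saddle point? The forecaster expected the step to release energy, and it reasoned that the transition state should be only moderately early. It expected C2-Br5 to be stretched clearly beyond its normal length. It expected O8-C2 to stand well beyond its length in the product.

Now you turn to the calculation. OrbMol v2 (a neural network potential) supplied the energies and coordinates. Note one convention: gas-phase free energy (low modes after Grimme, 298 K, 1 atm) is meant, measured from the complex of both partners, save where noted.

How high is the climb, then? The step faces a barrier of 13.3 kcal/mol. The blind forecast of 14.0 kcal/mol for the barrier turned out 0.7 kcal/mol too high. The barrier rests on a single starting conformer.

Next comes the saddle point itself. One word on terms: the charges and the Wiberg bond orders are those of GFN2-xTB. What do the bonds look like there? You read O8-C2 with a bond order of 0.33 at the saddle point, C2-Br5 with a bond order of 0.57 and C1-O8 with a bond order of 1.28. And the charge on the two partners? The substrate has given up charge at the transition state, and the bromomethane has taken up charge at the saddle point.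

Now put the lengths side by side. For the breaking bond the calculation returns C2-Br5 measuring 1.96 Å at the path's reactant end, then C2-Br5 measuring 2.35 Å at the saddle point. The forecast of 2.33 Å for C2-Br5 turned out 0.02 Å too short. What about the forming bond? Here you meet O8-C2 measuring 1.43 Å at the product end, and beside it O8-C2 measuring 2.06 Å at the transition state. The forecast of 2.03 Å for O8-C2 came out 0.03 Å too short. The potential mimics ωB97M-V in def2-TZVPD.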